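`COC(=O)C[C-:2]([CH:9]=[CH2:5])[N+:8](C)=[CH2:1]`

C1-C5 is the one bond to make, and no pair of atoms bonded on the left comes apart on the right, as the drawn reaction shows: `COC(=O)C[C-:2]([CH:9]=[CH2:5])[N+:8](C)=[CH2:1]>>COC(=O)C[C:2]1=[CH:9][CH2:5][CH2:1][N:8]1C`. As drawn, from left to right, this step is a 1,5-electrocyclisation of a C-vinyl azomethine ylide. On the left stands an open-chain molecule with two formal charges, a minus on C2 and a plus on N8. C2 is bonded to N8, to the vinyl carbon C9 and to a methylene group that links it to the methyl ester group. N8 carries a methyl group and is double-bonded to C1, a methylene end. C9 bears one hydrogen and is double-bonded to C5, the second methylene end. On the right stands a neutral molecule with a five-membered ring, made up of N8, C2, C9, C5 and C1. N8-C1 drops to a single bond. C9-C5 drops to a single bond as well. C2-C9 rises to a double bond inside the ring. Among the ring carbons of the product, C2 alone carries a carbon substituent, the chain that ends in the ester group, and the ring nitrogen N8 bears the methyl group. Both levels are run on one set of geometries, from B3LYP-D3(BJ)/def2-SVP; the comparison is of electronic energies in the gas phase; reaction energies are differences between the reactant and the product, each at its lowest located minimum. From B3LYP-D3(BJ)/def2-SVP to ωB97M-V/def2-TZVP this step's reaction energy goes from -38.8 kcal/mol to -46.8 kcal/mol: a shift of -8.0 kcal/mol. Within the class, over 124 counted steps, the shift has its median at -6.4 kcal/mol; -8.1 kcal/mol to -3.9 kcal/mol holds eight of ten; among those counted, this step lies inside that span. On a further step of the class, its reaction energy at B3LYP-D3(BJ)/def2-SVP less 6.4 kcal/mol stands for the one at ωB97M-V/def2-TZVP, with a margin of 2.5 kcal/mol, as far as that span reaches from the median; the margin is on the shift between the two levels alone, not on how accurate either level is. Worked on this step, -38.8 kcal/mol less 6.4 kcal/mol makes -45.2 kcal/mol; at ωB97M-V/def2-TZVP the calculation gives -46.8 kcal/mol; the difference, 1.6 kcal/mol, is inside the margin.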